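A forecaster working blind could see the drawn structures, the bonds that change, the level, the medium and the question, and it could see no number from the calculation. What lay before it was this step: `CO[C:2]([CH:5]=[CH2:1])=[CH2:9].O=C1C[C:6](=[CH2:4])C(=O)O1>>CO[C:2]1=[CH:5][CH2:1][C@@:6]2(CC(=O)OC2=O)[CH2:4][CH2:9]1`. As drawn, from left to right, this step is a Diels-Alder reaction. Partner A is `[CH2:1]=[CH:5][C:2](=[CH2:9])OC`, which bears C1, C2, C5 and C9, and partner B is `[CH2:4]=[C:6]1CC(=O)OC1=O`, which bears C4 and C6.

Partner A carries a methoxy group on C2; C1 and C9 are the two ends of its diene, and C5 and C2 are the inner carbons. Partner B is a five-membered cyclic anhydride. C6 is a ring carbon, and C4 is the methylene end of the double bond that stands outside the ring. Two bonds form, C1-C6 and C9-C4, and a six-membered ring closes. In the same step C5-C2 rises to a double bond, C1-C5 drops to a single bond, C2-C9 drops to a single bond and C6-C4 drops to a single bond. In the product C6 has four carbon neighbours, and C4 is a methylene group of the new ring.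

The forecaster mistakenly reasoned that the methoxy group on C2 should push electron density chiefly to C1, when in fact that density goes chiefly to C9. It thought that the ring carbonyl groups should make C4 the most electron-poor carbon of partner B. From its mistake about C1, the forecaster judged that the strongest frontier overlap would pair C1 with C4, and that the drawn pairing of C1 with C6 would be a mismatch; in fact that overlap pairs C9 with C4, so the drawn pairing is the matched one. Bond making at C6 was expected to be hard because C6 would become a fully substituted carbon. The forecaster concluded that C9-C4 should be clearly the shorter forming bond at the transition state, and that C1-C6 should stay long. The forecaster reasoned that the electron-rich diene and the activated dienophile should ease the barrier, though it wrongly took the dienophile to be doubly activated, when only one carbonyl group is conjugated with C6-C4. It argued that a free energy counted from the separated molecules should carry an entropic penalty, and that the supposed mismatch and the new quaternary centre should add further cost. It pictured the transition state as central overall.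

The calculated account starts from the separated partners. Energies are given in free energy (low modes after Grimme, 1 atm) at PBE0-D3(BJ)/def2-SVP//B3LYP-D3(BJ)/def2-SVP in the gas phase, unless something else is named, and a barrier is counted from the separated molecules. Partner A has the HOMO of partner A at -6.1 eV at B3LYP-D3(BJ)/def2-SVP and the LUMO of partner A at -0.8 eV at B3LYP-D3(BJ)/def2-SVP. Partner B has the HOMO of partner B at -8.0 eV at B3LYP-D3(BJ)/def2-SVP and the LUMO of partner B at -2.3 eV at B3LYP-D3(BJ)/def2-SVP. The gap from the HOMO of partner B to the LUMO of partner A at B3LYP-D3(BJ)/def2-SVP, 7.3 eV, is larger than the gap from the HOMO of partner A to the LUMO of partner B at B3LYP-D3(BJ)/def2-SVP, 3.8 eV.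

How high is the climb? The calculation gives a barrier in electronic energy above the separated molecules at B3LYP-D3(BJ)/def2-SVP in the gas phase that comes to 8.8 kcal/mol. The electronic distortion energy of partner A at B3LYP-D3(BJ)/def2-SVP in the gas phase, 16.4 kcal/mol, is larger than that of partner B, 12.3 kcal/mol. The two partners meet with an electronic interaction energy of -19.8 kcal/mol between the two distorted partners at the transition state at B3LYP-D3(BJ)/def2-SVP in the gas phase. The second figure for the climb is a barrier in free energy (low modes after Grimme, 1 atm) above the separated molecules at PBE0-D3(BJ)/def2-SVP//B3LYP-D3(BJ)/def2-SVP in the gas phase that comes to 22.1 kcal/mol. The blind forecast of 26.0 kcal/mol for the barrier in free energy (low modes after Grimme, 1 atm) above the separated molecules at PBE0-D3(BJ)/def2-SVP//B3LYP-D3(BJ)/def2-SVP in the gas phase lies 3.9 kcal/mol over the calculated value. The step as a whole carries a -37.9 kcal/mol reaction energy in free energy (low modes after Grimme, 1 atm) between the separate, relaxed molecules of the two sides at PBE0-D3(BJ)/def2-SVP//B3LYP-D3(BJ)/def2-SVP in the gas phase.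

The transition state on this path is exo, and its reacting atoms form a ring of six atoms. How long are the forming bonds there? The optimised structure has a C1-C6 distance of 2.66 Å at the transition state. The forecast of 2.62 Å for C1-C6 is 0.04 Å shorter than the calculated value and counts as a hit. The other forming bond shows a C9-C4 distance of 1.99 Å. The forecast of 2.12 Å for C9-C4 is 0.13 Å longer than the calculated value and counts as a hit. The finished bonds have a C1-C6 distance of 1.56 Å at the product end of the path and a C9-C4 distance of 1.54 Å.

Bond orders are Wiberg bond orders in the IAO basis and charges are IAO charges, at B3LYP-D3(BJ)/def2-SVP. The forming pair carries a bond order of 0.18 for C1-C6 at the transition state and a bond order of 0.52 for C9-C4. The carbon chain of the diene has a bond order of 1.25 for C5-C2, a bond order of 1.66 for C1-C5 and a bond order of 1.34 for C2-C9. The double bond of partner B stands at a bond order of 1.38 for C6-C4. How much charge has moved by this point? Partner A has given up 0.23 e of charge at the transition state, and partner B has taken up 0.23 e of charge at the transition state.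

How far have the forming bonds come? C1-C6 stands at 19% of its change in bond order at the transition state, and C9-C4 stands at 52% of its change in bond order. The two forming bonds have made 36% of their change in bond order on average, and the structure has a synchronicity of 0.54 at the transition state. Along the path the bonds change in one stage. On the place of the saddle point along that path, the blind forecast that the transition state would be central does not hold: the transition state is early. On the same geometries the more reliable ωB97M-V/def2-TZVP gives this step an electronic barrier of 16.6 kcal/mol. For steps of this kind ωB97M-V/def2-TZVP puts the reaction energy about 8 kcal/mol higher than PBE0-D3(BJ)/def2-SVP does, which would make it about -30 kcal/mol in free energy for this step.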